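`CO[B:8](OC)[CH2:1][C:9]#[CH:4].[CH2:5]=[O:2]`

Boron B8 carries two methoxy groups and the methylene carbon C1, and C1 is joined to C9, the inner carbon of a terminal triple bond that ends in C4; the partner has two hydrogens on the carbonyl carbon C5, which is double-bonded to O2: `CO[B:8](OC)[CH2:1][C:9]#[CH:4].[CH2:5]=[O:2]>>CO[B:8](OC)[O:2][CH2:5][CH:4]=[C:9]=[CH2:1]`. Two bonds form, C4-C5 and B8-O2, and one breaks, C1-B8. O2-C5 drops to a single bond and C9-C1 rises to a double bond, while the triple bond C4-C9 is drawn as a double bond on the right. Boron therefore bears three oxygens on the right, the two of the methoxy groups and O2, and C9 stands between two double bonds. C4 keeps its one hydrogen, C5 its two and C1 its two, so no hydrogen moves in the step. The carbon chain C1, C9, C4 stays intact, and the new carbon-carbon bond joins its far end to C5. The step drawn here, read from left to right, is a propargylboration of an aldehyde, in which the far end of the triple bond takes the carbonyl carbon over a ring of six. That ring runs through B8, O2, C5, C4, C9 and C1. The three bonds to watch along the path are C4-C5, B8-O2 and C1-B8. For the energies on this path, what follows is electronic energy at B3LYP-D3(BJ)/def2-SVP in the gas phase wherever nothing else is named, with each barrier counted from the complex of the two partners. For the three bonds, the bond orders are of Wiberg's kind, in the IAO basis and the charges are IAO charges.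

Where does the transition state lie? The transition state comes at 47% of the stretch of the path in which the bonds change. The atoms to look at there are B8 and O2, then C4 and C5, then C1. 47% into the stretch of the path in which the bonds change, the electronic energy at B3LYP-D3(BJ)/def2-SVP in the gas phase stands at 8.2 kcal/mol above the complex of the two partners; C4-C5 is 2.31 Å long (bond order 0.25), B8-O2 is 1.61 Å long (0.62), C1-B8 is 1.73 Å long (0.70). How high is this climb? The calculation gives an 8.2 kcal/mol barrier in electronic energy above the complex of the two partners at B3LYP-D3(BJ)/def2-SVP in the gas phase. Beside it stands a 10.7 kcal/mol barrier in electronic energy above the complex of the two partners at ωB97M-V/def2-TZVP//B3LYP-D3(BJ)/def2-SVP in the gas phase. Which of the changing bonds has come furthest at the transition state? At the transition state, B8-O2 is further along than C4-C5, and at the transition state, C1-B8 is less advanced than B8-O2. Does the transition state come early or late? Judged by how far the bond changes have come at the transition state, 34% on average (under 40% early, over 60% late), the transition state is early; the per cent of the stretch says where it lies on the way, which is another measure. Do the bonds at boron, B8-O2 and C1-B8, change together or one after the other? Along the path B8-O2 changes before C1-B8. At what point does each bond reach half of its change? B8-O2 reaches half of its change at 42% of the stretch of the path in which the bonds change, C4-C5 reaches half of its change at 62% of that stretch and C1-B8 reaches half of its change at 66% of that stretch. The path has a single stage.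

The bond to look at next is C1-B8, the one that links boron to the methylene carbon. 76% into the stretch of the path in which the bonds change, the electronic energy at B3LYP-D3(BJ)/def2-SVP in the gas phase stands at 8.4 kcal/mol below the complex of the two partners; C4-C5 is 1.76 Å long (bond order 0.79), B8-O2 is 1.44 Å long (0.93), C1-B8 is 2.00 Å long (0.31). The point at 76% of that stretch is not the path's end: its energy stands 36.7 kcal/mol above the minimum at the product end of the path. The computed step has a reaction energy of -45.1 kcal/mol in electronic energy between the minima at the two ends of the path at B3LYP-D3(BJ)/def2-SVP in the gas phase.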